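Student: When someone quotes the barrier for this loss of dinitrogen, which number do they mean?

Tutor: Start with the drawing, `Clc1cccc([C@@H:8]2[CH:1]=[CH:4][CH2:7][N:3]=[N:9]2)c1`. It has a six-membered ring with two adjoining nitrogen atoms, N3 and N9, joined by a double bond. C8 carries the chlorophenyl group and is bonded to N9. C7 is a plain methylene and is bonded to N3. Between them lies the ring alkene C1-C4. To reach `[CH2:7]=[CH:4]/[CH:1]=[CH:8]\c1cccc(Cl)c1` and `[N:3]#[N:9]`, C8-N9 breaks and C7-N3 breaks. C8-C1 rises to a double bond, C4-C7 rises to a double bond, N3-N9 rises to a triple bond, and C1-C4 drops to a single bond.

A forecaster who saw only the structures expected a strong release of energy. It reasoned that two weak carbon-nitrogen single bonds and the azo double bond would be traded for a very stable small molecule and a conjugated diene. The forecaster thought that the aryl ring on C8 would extend this conjugation. For the climb, the forecaster argued that the stability of the departing dinitrogen should be felt already at the saddle point. It reasoned that the aryl group would spread the p-orbital developing at C8, so stretching C8-N9 should cost less.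

Now a convention is needed: barriers are counted from the reactant at its lowest located minimum; unless something else is named they are given in electronic energy, in the gas phase, at ωB97M-V/def2-TZVP//B3LYP-D3(BJ)/def2-SVP. With that zero the saddle point stands as a 13.2 kcal/mol barrier in electronic energy above the reactant at its lowest located minimum at ωB97M-V/def2-TZVP//B3LYP-D3(BJ)/def2-SVP in the gas phase. Regarding this climb, the blind forecast of 23.0 kcal/mol for the barrier in electronic energy above the reactant at its lowest located minimum at ωB97M-V/def2-TZVP//B3LYP-D3(BJ)/def2-SVP in the gas phase lies 9.8 kcal/mol over the calculated value. For the energy balance of the two sides, the blind forecast of -50.0 kcal/mol for the reaction energy in electronic energy between the separate, relaxed molecules of the two sides at ωB97M-V/def2-TZVP//B3LYP-D3(BJ)/def2-SVP in the gas phase lies 11.5 kcal/mol under the calculated value.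

Next comes the kind of energy. As for the vibrations at rest, going from electronic energy to electronic energy with zero-point energy at B3LYP-D3(BJ)/def2-SVP in the gas phase lowers the barrier, counted from the reactant at its lowest located minimum, by 1.8 kcal/mol. The enthalpy of activation is the difference in heat content between saddle point and reactant, thermal terms included. For this ring the calculation finds an 11.5 kcal/mol barrier in enthalpy above the reactant at its lowest located minimum at ωB97M-V/def2-TZVP//B3LYP-D3(BJ)/def2-SVP in the gas phase. The step onward leads to an 11.6 kcal/mol barrier in free energy (harmonic, 1 atm) above the reactant at its lowest located minimum at ωB97M-V/def2-TZVP//B3LYP-D3(BJ)/def2-SVP in the gas phase. With the soft vibrations treated differently, the result is an 11.4 kcal/mol barrier in free energy (low modes after Grimme, 1 atm) above the reactant at its lowest located minimum at ωB97M-V/def2-TZVP//B3LYP-D3(BJ)/def2-SVP in the gas phase. Changing the standard state leaves an 11.6 kcal/mol barrier in free energy (harmonic, 1 M) above the reactant at its lowest located minimum at ωB97M-V/def2-TZVP//B3LYP-D3(BJ)/def2-SVP in the gas phase.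

Then the starting point of the count. Following the path back from the saddle point ends in a minimum, and from there one obtains a 13.2 kcal/mol barrier in electronic energy above the minimum at the reactant end of the path at ωB97M-V/def2-TZVP//B3LYP-D3(BJ)/def2-SVP in the gas phase.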